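Notes to self on this step. In `[NH2+]=[C-:9][NH2:7]`, C9 carries two nitrogens: N7, which holds H7 and one more hydrogen, and an amino nitrogen drawn with the positive charge and a double bond to C9, while C9 itself is drawn with the negative charge. In `[H]/[N:3]=[CH:10]/[CH2:8][CH:6](C)C`, N3 is double-bonded to C10, C10 carries one hydrogen, and C8 is a methylene group between C10 and C6. C6 carries two methyl groups. The product as drawn is `[H]/[N:7]=[C:9](\N)[CH2:8][CH:10]([NH2:3])[CH:6](C)C`.

Reading across the two sides: C8-C9 forms, C10-C6 forms and N3-H7 forms, while C6-C8 breaks and N7-H7 breaks. So the carbon C6, with its two methyl groups, leaves C8 for C10, C8 ends up bonded to C9, and H7 passes from N7 to N3. C9-N7 rises to a double bond and C10-N3 drops to a single bond, in the same step. At the saddle point the reacting atoms form a ring of seven atoms.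

The saddle point and the minima on both sides were optimised at B3LYP-D3(BJ)/def2-SVP in gas phase; every other level here is a single point on those structures. How high does this saddle point lie above the two separated molecules at the level of its own geometry? How far does that number differ at the other levels, and in which direction?

What follows is electronic energy at B3LYP-D3(BJ)/def2-SVP in the gas phase wherever nothing else is named, with each barrier counted from the separated molecules. For this saddle point the calculation finds a barrier in electronic energy above the separated molecules at B3LYP-D3(BJ)/def2-SVP in the gas phase that comes to 52.6 kcal/mol.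

Keeping the same basis set, the next single point yields a barrier in electronic energy above the separated molecules at B3LYP/def2-SVP//B3LYP-D3(BJ)/def2-SVP in the gas phase that comes to 58.6 kcal/mol. Set against B3LYP-D3(BJ)/def2-SVP, B3LYP/def2-SVP//B3LYP-D3(BJ)/def2-SVP raises the barrier, counted from the separated molecules, by 6.1 kcal/mol, both in electronic energy in the gas phase.

With a second basis set, the calculation arrives at a barrier in electronic energy above the separated molecules at M06-2X/def2-TZVP//B3LYP-D3(BJ)/def2-SVP in the gas phase that comes to 62.7 kcal/mol. Set against B3LYP-D3(BJ)/def2-SVP, M06-2X/def2-TZVP//B3LYP-D3(BJ)/def2-SVP raises the barrier, counted from the separated molecules, by 10.1 kcal/mol, both in electronic energy in the gas phase.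

The remaining single point uses that same second basis set and yields a barrier in electronic energy above the separated molecules at ωB97M-V/def2-TZVP//B3LYP-D3(BJ)/def2-SVP in the gas phase that comes to 65.5 kcal/mol. Set against B3LYP-D3(BJ)/def2-SVP, ωB97M-V/def2-TZVP//B3LYP-D3(BJ)/def2-SVP raises the barrier, counted from the separated molecules, by 12.9 kcal/mol, both in electronic energy in the gas phase.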